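First question: what sits next to what in `C[C:7](C)([S@+:4](c1ccc(Br)cc1)[CH2-:6])[CH3:5]>>Brc1ccc([S:4][CH3:6])cc1.C[C:7](C)=[CH2:5]`? S4 carries a formal positive charge and three groups: a bromophenyl ring, the carbon C6 with its formal negative charge, and the quaternary carbon C7 of a tert-butyl group. C7 bears two methyl groups and a third methyl carbon, C5, which holds H5.

As drawn, from left to right, this step is an alpha',beta elimination of a free sulfonium ylide over five centres, the ylide carbon taking the beta hydrogen, giving an alkene and a sulfide.

Which bonds have to change? H5-C6 forms, H5-C5 breaks, C7-S4 breaks, and C5-C7 rises to a double bond. Judging how far each of these has come will take a yardstick: the bond orders are of Wiberg's kind, in the IAO basis and the charges are IAO charges, at B3LYP-D3(BJ)/def2-SVP.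

What could be foreseen from the drawing alone? The forecaster reasoned that C6 was a strong base and that abstraction of H5 would be the initiating event. It reasoned that negative charge developing at C5 would then push the sulfide out from C7. The forecaster expected C7-S4 to lengthen readily because it judged that bond weak. It still expected C7-S4 to lag behind the proton transfer in fractional change of bond order. H5-C5 should therefore be the bond that had progressed further at the transition state. It guessed a length there for each of the two breaking bonds. The forecaster judged the step strongly exothermic and geometrically preorganised, and it inferred its barrier from those two features.

Now the evidence, beginning with the starting geometry. The reactant end of the path has an H5-C5 distance of 1.10 Å at the reactant end of the path and a C7-S4 distance of 1.93 Å. Is there a genuine saddle point between the two sides? The calculation locates one with a single imaginary frequency of 318i cm-1. What moves in that mode? H5-C6 makes up 78% of the stretching of the three forming and breaking bonds in the imaginary mode. And the geometry at that point? The optimised structure has H5-C6 at 1.83 Å and H5-C5 at 1.18 Å and C7-S4 at 2.38 Å at the transition state.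

Taking the carbon-hydrogen bond that breaks, the forecast of 1.38 Å for H5-C5 is 0.20 Å longer than the calculated value. The forecast of 2.30 Å for C7-S4 is 0.08 Å shorter than the calculated value and counts as a hit.

Lengths alone leave a question open: how far has each bond come? C7-S4 has made 50% of its change in bond order; H5-C5 has made 22% of its change in bond order. The blind forecast that H5-C5 would be further along than C7-S4 at the transition state does not hold: at the transition state, C7-S4 is further along than H5-C5. For the forming bond, H5-C6 has made 22% of its change in bond order at the transition state.

Can the whole saddle point be placed on one scale? The three bonds give a synchronicity of 0.70 at the transition state, and on average the three forming and breaking bonds stand at 31% of their change in bond order at the transition state. The saddle point is early.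

What of the formal charges drawn on S4 and C6? The path opens with S4 with a charge of 0.70 e at the reactant end of the path and C6 with a charge of -0.81 e. The saddle point carries S4 with a charge of 0.47 e at the transition state and C6 with a charge of -0.67 e.

Only now comes the height of the barrier, and a sceptic will ask how firmly any one figure stands. Unless the sentence names something else, read every energy as free energy (low modes after Grimme, 1 atm) at ωB97M-V/def2-TZVP on geometries from B3LYP-D3(BJ)/def2-SVP in the gas phase and every barrier as measured from the reactant at its lowest located minimum. One set of structures, the saddle point and the minima on both sides as optimised at B3LYP-D3(BJ)/def2-SVP, gives a barrier in free energy (low modes after Grimme, 1 atm) above the reactant at its lowest located minimum in the gas phase of 7.6 kcal/mol at B3LYP-D3(BJ)/def2-SVP, 10.9 kcal/mol at B3LYP-D3(BJ)/def2-TZVP, 12.9 kcal/mol at PBE0-D3(BJ)/def2-TZVP, 12.7 kcal/mol at ωB97X-D/def2-SVP and 17.3 kcal/mol at ωB97M-V/def2-TZVP. The blind forecast of 21.0 kcal/mol for the barrier in free energy (low modes after Grimme, 1 atm) above the reactant at its lowest located minimum at ωB97M-V/def2-TZVP//B3LYP-D3(BJ)/def2-SVP in the gas phase lies 3.7 kcal/mol over the calculated value.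

Does a surrounding continuum move the barrier? Going from the gas phase to the SMD (solvation model based on density) continuum model of acetonitrile at B3LYP-D3(BJ)/def2-SVP, in electronic energy, raises the barrier, counted from the reactant at its lowest located minimum, by 1.3 kcal/mol. Going from the gas phase to the SMD (solvation model based on density) continuum model of toluene at B3LYP-D3(BJ)/def2-SVP, in electronic energy, moves the barrier, counted from the reactant at its lowest located minimum, by 0.3 kcal/mol: the two values count as about the same.

Where does the step end, once the sulfide and the alkene have separated? It closes with a reaction energy of -44.3 kcal/mol between the separate, relaxed molecules of the two sides, in free energy (low modes after Grimme, 1 atm) at ωB97M-V/def2-TZVP//B3LYP-D3(BJ)/def2-SVP in the gas phase.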